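`[BH3-:6][NH3+:8].Fc1ccccc1[N:9]=[CH2:1]>>[BH2:6][NH2:8].Fc1ccccc1[NH:9][CH3:1]`

`[BH3-:6][NH3+:8].N#CC[N:9]=[CH2:1]>>[BH2:6][NH2:8].N#CC[NH:9][CH3:1]`

One class holds both reactions shown: taken from left to right as drawn, either one is a transfer of two hydrogens from an amine borane to an imine.

The 2-fluorophenyl member and the cyanomethyl member have the same amine borane on the left-hand side, with H6 on B6 and H8 on N8, and on the right-hand side the same small molecule of B6 and N8, which has neither of those two hydrogens. Beside the amine borane on the left stands an imine, with a double bond between N9 and the methylene carbon C1. Beside the boron-nitrogen molecule on the right stands an amine, in which N9 carries the former H8 and C1 carries the former H6 as a third hydrogen. For both members, two bonds are new on the right-hand side, H8-N9 and H6-C1, and two are gone, H8-N8 and B6-H6, while C1-N9 drops to a single bond. The formal charges drawn on B6 and N8 are gone as well. The one group that differs is the group on N9, an atom whose bonds change, and it stands there on both sides of the reaction. In the 2-fluorophenyl member N9 is bonded to a benzene ring, with the fluorine on the ring carbon next to the one that bears N9. In the cyanomethyl member N9 is bonded to a methylene carbon that bears the cyano group.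

Neither the kind of energy nor the medium changes: each number is an electronic reaction energy in the gas phase; the same structures, those optimised at B3LYP-D3(BJ)/def2-SVP, are used at both levels; a difference of 1.0 kcal/mol or less is too close to call; above that, the lower reaction energy is the more negative or less positive one; a reaction energy is, for both members, the difference between the separate, relaxed molecules of the two sides, left-hand side subtracted from right-hand side. The reaction energies at B3LYP/def2-SVP are -37.5 kcal/mol (the 2-fluorophenyl member) and -35.0 kcal/mol (the cyanomethyl member); the two differ by 2.5 kcal/mol, with the 2-fluorophenyl member the lower. Taken at B3LYP-D3(BJ)/def2-SVP, the reaction energy is -37.5 kcal/mol in the 2-fluorophenyl member's case and -35.3 kcal/mol in the cyanomethyl member's, so that the 2-fluorophenyl member lies 2.2 kcal/mol lower. The difference, the cyanomethyl member's reaction energy less the 2-fluorophenyl member's, is itself a reaction energy: that of a formal exchange, the cyanomethyl member's reaction run forwards and the 2-fluorophenyl member's run backwards. The 2-fluorophenyl member's reaction energy shifts by 0.0 kcal/mol between B3LYP/def2-SVP and B3LYP-D3(BJ)/def2-SVP; the cyanomethyl member's shifts by -0.3 kcal/mol; the difference reads +2.5 kcal/mol at B3LYP/def2-SVP and +2.2 kcal/mol at B3LYP-D3(BJ)/def2-SVP and so changes by 0.3 kcal/mol. The count for this class covers 151 pairs built from 125 reactions: a pair's difference changes by a median of 0.2 kcal/mol, against 0.3 kcal/mol for a reaction energy alone, both as sizes; in eight pairs out of ten the change is 0.7 kcal/mol or less; of 97 pairs with a lower member at B3LYP/def2-SVP, that member is still the lower at B3LYP-D3(BJ)/def2-SVP in 89, the other one in none, and the call is too close in 8; this pair is part of that count. On a further pair from this class, the difference at B3LYP-D3(BJ)/def2-SVP can be put equal to the one at B3LYP/def2-SVP, a rule that is off by 0.7 kcal/mol or less eight times out of ten; of the 97 ranked pairs the ranking survives in 89; one reaction energy alone shifts by 0.3 kcal/mol in the median, more than the 0.2 kcal/mol of a difference but short of double; what is measured is the change of level, not the error of either level. This pair's own difference changes by 0.3 kcal/mol between the two settings, within the rule's 0.7 kcal/mol; and the 2-fluorophenyl member keeps the lower reaction energy from B3LYP/def2-SVP to B3LYP-D3(BJ)/def2-SVP.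

How often such an estimate holds was counted on some computed cases of the class; for further cases it may hold less often.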